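One ketene carries an isopropyl group and a hydrogen on its outer carbon, and the other carries a methyl group and a fluorine on its outer carbon: `CC(C)C=[C:4]=[O:2].C[C:5](F)=[C:6]=O>>CC(C)/C=[C:4]1/[O:2][C:6](=O)[C@@:5]1(C)F`. The step drawn here, read from left to right, is a [2+2] cycloaddition of two ketenes to a 4-alkylidene beta-lactone (the diketene type).

In `CC(C)C=[C:4]=[O:2]` the reacting atoms are the central ketene carbon, C4, and its oxygen, O2. The isopropyl group stands one carbon away from C4, on the unlabelled outer carbon that is double-bonded to C4. That outer carbon keeps its isopropyl group and its hydrogen through the step. In `C[C:5](F)=[C:6]=O` the reacting atoms are the outer carbon, C5, and the central carbon, C6. C5 carries the methyl group and the fluorine directly. C6 carries the unlabelled ketene oxygen, which stays double-bonded to it.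

Two bonds form. The new carbon-carbon bond is C5-C4, which joins the carbon bearing methyl and fluorine to the central carbon of the isopropyl ketene. The new carbon-oxygen bond is C6-O2, which joins the oxygen of the isopropyl ketene to the central carbon of the fluorine-bearing ketene. C5-C6 drops to a single bond, and C4-O2 drops to a single bond.

The product `CC(C)/C=[C:4]1/[O:2][C:6](=O)[C@@:5]1(C)F` has a new ring of four atoms: C4, O2, C6 and C5. C4 now bears O2, C5 and a double bond out of the ring to the isopropyl-bearing carbon. C6 is the ring carbonyl carbon, bonded to O2 and C5. C5 is a quaternary centre with a defined configuration, bearing the methyl group, the fluorine, C4 and C6.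

Gas phase, electronic energies, barriers from the separated molecules; the geometries come from B3LYP-D3(BJ)/def2-SVP. This step's barrier reads 14.5 kcal/mol at B3LYP-D3(BJ)/def2-SVP and 17.6 kcal/mol at B3LYP-D3(BJ)/def2-TZVP, a move by +3.1 kcal/mol. Over 266 steps of the class, computed alike, that change has a median of +2.5 kcal/mol; its middle eight tenths run from +1.2 kcal/mol to +3.4 kcal/mol: this step lies inside that span. What to allow for on a next step of this class computed alike: 1.3 kcal/mol around the barrier at B3LYP-D3(BJ)/def2-SVP with the class's median added, as in eight of ten or more of these steps. For this step the sum is 17.0 kcal/mol and the barrier at B3LYP-D3(BJ)/def2-TZVP 17.6 kcal/mol: 0.6 kcal/mol apart, within the allowance.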